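On seeing `N/C(O)=C/C(=O)O` drawn beside `O=C(O)O` and `C#CN`, the forecaster thought of a carboxyl carbon that would move from carbon to oxygen within one step. The labelled equation is `N/[C:6]([OH:9])=[CH:1]/[C:4](=O)O>>O=[C:4](O)[OH:9].N[C:6]#[CH:1]`. In it C4-O9 forms, C4-C1 breaks and C6-O9 breaks. The four atoms C1, C4, O9 and C6 are joined one to the next once C4 meets O9, so the reacting atoms close a ring of four.

The forecaster reasoned that a shift across four centres would offer poor overlap at the migrating carbon. It reasoned that nothing in the arrangement would ease the passage, and it expected such a rearrangement to be costly by its nature. The forecaster held that the amino group on C6 would support the developing triple bond, and it thought that this help would count for little. The forecaster argued that the starting molecule would give up the conjugation that runs through amino group, enol hydroxyl, alkene and carboxyl group. From this loss the forecaster concluded that the transition state should be late. The forecaster pictured C4 as largely detached from C1 at the saddle point, and it expected C4 to be already bonded in good measure to O9. The distance from C4 to C1 was accordingly expected to be that of a bond almost gone, and the distance from C4 to O9 was expected to stay above its final single-bond value.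

The calculation locates one saddle point for the step, with a single imaginary frequency of 421i cm-1. Its geometry gives 1.56 Å for C4-O9 and 1.59 Å for C4-C1 and 2.14 Å for C6-O9 at the transition state. For reference, the path starts with C4-C1 at 1.42 Å at the reactant end of the path and C6-O9 at 1.32 Å, and it closes with C4-O9 at 1.34 Å at the product end of the path. The motion along the imaginary mode can be divided among the three bonds: C6-O9 makes up 70% of the stretching of the three forming and breaking bonds in the imaginary mode, while C4-O9 makes up 24% of the stretching of the three forming and breaking bonds in the imaginary mode and C4-C1 makes up 6% of the stretching of the three forming and breaking bonds in the imaginary mode.

How far has each bond changed at this point? A convention is needed here: by bond order is meant the Wiberg bond order in the IAO basis, by charge the IAO charge, at B3LYP-D3(BJ)/def2-SVP. The calculation gives C4-O9 with a bond order of 0.68 at the transition state, C4-C1 with a bond order of 0.77 and C6-O9 with a bond order of 0.22. Expressed as progress, C4-C1 has covered 36% of the way to its product bond order, and C4-O9 has covered 62% of the way to its product bond order. For the bond that holds the carboxyl carbon to the chain, at the transition state, C4-C1 is less advanced than C4-O9, and at the transition state, C4-C1 is less advanced than C6-O9. Over the whole ring, on average the three forming and breaking bonds stand at 60% of their change in bond order at the transition state, and the calculation assigns a synchronicity of 0.80 at the transition state.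

The energies come next, and their convention is stated once: what follows is electronic energy at ωB97M-V/def2-TZVP on geometries from B3LYP-D3(BJ)/def2-SVP in the gas phase wherever nothing else is named, with each barrier counted from the minimum at the reactant end of the path. The calculation gives a 96.2 kcal/mol barrier in electronic energy above the minimum at the reactant end of the path at ωB97M-V/def2-TZVP//B3LYP-D3(BJ)/def2-SVP in the gas phase. The two fragments lie at a reaction energy of 51.4 kcal/mol in electronic energy between the minima at the two ends of the path at ωB97M-V/def2-TZVP//B3LYP-D3(BJ)/def2-SVP in the gas phase.

The guesses can now be taken one at a time. On the height of the saddle point, the blind forecast of 62.0 kcal/mol for the barrier in electronic energy above the minimum at the reactant end of the path at ωB97M-V/def2-TZVP//B3LYP-D3(BJ)/def2-SVP in the gas phase came out 34.2 kcal/mol too low. On its place along the path, the blind forecast that the transition state would be late does not hold: this is a central transition state. On the bond being made, the blind forecast of 1.90 Å for C4-O9 at the transition state came out 0.34 Å too long. On the bond between the carboxyl carbon and the chain, the forecast of 2.05 Å for C4-C1 came out 0.46 Å too long.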